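`CC(=O)[C:1]1=[C:6](Cl)[C:4](=[O:5])[C:3](=[O:8])[O:2]1`

Student: Which bonds in this ring give way when it loses carbon monoxide, and how high is the climb?

Tutor: Let us take it slowly, and start with the drawing. The ring has five atoms: C1, C6, C4, C3 and O2. C1 carries the acetyl group and C6 carries the chlorine, and these two carbons share the ring double bond. C4 carries the carbonyl oxygen O5 and C3 carries the carbonyl oxygen O8. C3 and C4 are neighbours, so the two ring carbonyl groups sit side by side. O2 is bonded to both C3 and C1, which closes the ring. Here is the whole step as drawn: `CC(=O)[C:1]1=[C:6](Cl)[C:4](=[O:5])[C:3](=[O:8])[O:2]1>>CC(=O)[C:1]([C:6](Cl)=[C:4]=[O:5])=[O:2].[C-:3]#[O+:8]`

As drawn, from left to right, this step is a loss of carbon monoxide from a furan-2,3-dione to an alpha-oxoketene.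

Now read the changes off the two sides. O2-C3 and C3-C4 break, so C3 leaves the ring and takes O8 with it as carbon monoxide. On the other side of the arrow stands a chain that keeps the acetyl group, C1, O2, C6 with its chlorine, C4 and O5. In that chain O2-C1 rises to a double bond, C6-C1 drops to a single bond, and C4-C6 rises to a double bond, while in the carbon monoxide C3-O8 rises to a triple bond. The acetyl group and the chlorine stay on their carbons.

What would one expect from the structures alone? The forecaster reasoned that a bond between two carbonyl carbons should be weak, and that an acyl-oxygen bond should be weak as well. It expected these weak bonds and the very stable carbon monoxide to hold the barrier down. It reasoned that O2-C3 should stretch first because the lone pair of O2 could then flow into O2-C1 while C3 became an acylium-like carbon still held by C4. It thought that the acetyl group on C1 should help accept the charge. It argued that breaking C3-C4 first would leave a poor alkoxycarbonyl-type anion. From all this the forecaster concluded that the single transition state would be late and that the path would be concerted but run in two recognizable stages.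

Now we can walk along the path, and two conventions come with the walk. Energies are given in electronic energy at B3LYP-D3(BJ)/def2-SVP in the gas phase, unless something else is named, and a barrier is counted from the minimum at the reactant end of the path. Also, bond orders are Wiberg bond orders in the IAO basis.

Keep your eye on O2-C3 and C3-C4, the two bonds that hold C3 in the ring. At 3% of the stretch of the path in which the bonds change the electronic energy at B3LYP-D3(BJ)/def2-SVP in the gas phase is 9.4 kcal/mol above the minimum at the reactant end of the path, with O2-C3 at 1.48 Å (bond order 0.86), C3-C4 at 1.61 Å (0.83).

Do these two bonds change together or one after the other? O2-C3 reaches half of its change at 23% of the stretch of the path in which the bonds change, while C3-C4 reaches half of its change at 44% of that stretch. On the sequence, the blind forecast that O2-C3 would change before C3-C4 along the path holds: along the path O2-C3 changes before C3-C4. The forecast that the path would run in two stages does not hold: the path runs in one stage.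

Where does the transition state lie? The transition state lies at 50% of the stretch of the path in which the bonds change. How far have the two bonds gone at that point? At 50% of the stretch of the path in which the bonds change the electronic energy at B3LYP-D3(BJ)/def2-SVP in the gas phase is 31.5 kcal/mol above the minimum at the reactant end of the path, with O2-C3 at 2.13 Å (bond order 0.21), C3-C4 at 2.07 Å (0.36). O2-C3 is further along than C3-C4 at the transition state. The blind forecast that the transition state would be late holds: judged by how far the bond changes have come, the transition state is late.

Now for the height of that saddle point, which answers the second half of your question. In the calculation the climb comes out as a 31.5 kcal/mol barrier in electronic energy above the minimum at the reactant end of the path at B3LYP-D3(BJ)/def2-SVP in the gas phase. Beside it stands a 30.5 kcal/mol barrier in electronic energy above the minimum at the reactant end of the path at ωB97M-V/def2-TZVP//B3LYP-D3(BJ)/def2-SVP in the gas phase. The blind forecast of 30.0 kcal/mol for the barrier in electronic energy above the minimum at the reactant end of the path at B3LYP-D3(BJ)/def2-SVP in the gas phase came out 1.5 kcal/mol too low, which counts as a hit.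

One more place on the path remains to visit, near the close of the stretch, and the two bonds to C3 are again the ones to read there. At 98% of the stretch of the path in which the bonds change the electronic energy at B3LYP-D3(BJ)/def2-SVP in the gas phase is 27.7 kcal/mol above the minimum at the reactant end of the path, with O2-C3 at 2.51 Å (bond order 0.06), C3-C4 at 2.68 Å (0.05).

The point at 98% of that stretch is not the path's end: its energy stands 4.8 kcal/mol above the minimum at the product end of the path. The step as a whole shows a reaction energy in electronic energy between the minima at the two ends of the path at B3LYP-D3(BJ)/def2-SVP in the gas phase that comes to 22.9 kcal/mol.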